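At the reactant end of the path there are two separate molecules, and every bond is still as drawn on the left of this scheme: `Fc1ccc([C:4]#[N+:6][CH2-:7])cc1.C[C:9]#[C:1]C=O>>C[C:9]1=[C:1](C=O)[C:4](c2ccc(F)cc2)=[N:6][CH2:7]1`. As drawn, from left to right, this step is a 1,3-dipolar cycloaddition of a nitrile ylide to an alkyne.

One molecule, `[CH2-:7][N+:6]#[C:4]c1ccc(F)cc1`, is a chain of three atoms: C4 carries the fluorophenyl ring and is triple-bonded to N6, N6 bears a formal positive charge, and C7 is a methylene end with a formal negative charge. The other molecule, `C[C:9]#[C:1]C=O`, holds the triple bond C1-C9, with a methyl group on C9 and an aldehyde group on C1.

Reading across the arrow, C4-C1 forms and C7-C9 forms, which makes two new bonds. C1-C9 and C4-N6, drawn triple on the left, are drawn double on the right. The product, `C[C:9]1=[C:1](C=O)[C:4](c2ccc(F)cc2)=[N:6][CH2:7]1`, is drawn with a five-membered ring that has one nitrogen in it. Around that ring the atoms run C9, C1, C4, N6, C7 and back to C9.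

Two conventions have to be fixed for every energy and every bond order that comes. Here the level is B3LYP-D3(BJ)/def2-SVP in the gas phase, energies are told in electronic energy and a barrier is measured from the complex of the two partners, save where something else is named. Further, the charges are IAO charges and the bond orders are of Wiberg's kind, in the IAO basis.

Where on the path does the transition state lie? The transition state comes at 20% of the stretch of the path in which the bonds change. The two distances to watch are C4-C1 and C7-C9, and the point at 20% of the stretch of the path in which the bonds change has an electronic energy at B3LYP-D3(BJ)/def2-SVP in the gas phase of 5.9 kcal/mol above the complex of the two partners, with 2.66 Å for C4-C1 (bond order 0.11), 2.28 Å for C7-C9 (0.27).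

And by bond order, what position does the transition state take? The two forming bonds have made 18% of their change in bond order at the transition state, on average: by that measure (under 40% early, over 60% late) it is early; where it lies on the way, in per cent of the stretch, is another measure.

How high is the climb? The calculation gives a 5.9 kcal/mol barrier at B3LYP-D3(BJ)/def2-SVP in the gas phase, in electronic energy, above the complex of the two partners. Beside it stands a 7.5 kcal/mol barrier at ωB97M-V/def2-TZVP//B3LYP-D3(BJ)/def2-SVP in the gas phase, in electronic energy, above the complex of the two partners.

Do C4-C1 and C7-C9 change together or one after the other? Along the path C4-C1 lags behind C7-C9. In the calculation, C7-C9 is half changed at 34% of the stretch of the path in which the bonds change, and C4-C1 is half changed at 65% of that stretch. The path has a single stage.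

How far do C4-C1 and C7-C9 get within the stretch in which the bonds change? The point at 98% of the stretch of the path in which the bonds change has an electronic energy at B3LYP-D3(BJ)/def2-SVP in the gas phase of 56.4 kcal/mol below the complex of the two partners, with 1.67 Å for C4-C1 (bond order 0.95), 1.51 Å for C7-C9 (0.99). From the point at 98% of that stretch the energy has 28.8 kcal/mol yet to fall to the minimum at the product end of the path. The step as drawn has a reaction energy of -85.2 kcal/mol at B3LYP-D3(BJ)/def2-SVP in the gas phase, in electronic energy, between the minima at the two ends of the path.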